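Notes to self, groups at the reacting atoms as drawn: `O=[C:2]1[O:6][CH2:5][C@@H:9]1c1ccoc1>>O=[C:2]=[CH:9]c1ccoc1.[O:6]=[CH2:5]`. C9 carries one hydrogen and a furan ring, attached through a ring carbon that has no bond to the furan oxygen. C2 carries the carbonyl oxygen. C5 is a methylene with two hydrogens, and O6 is the ring oxygen of the ester.

As drawn, from left to right, this step is a [2+2] cycloreversion of a beta-lactone to a ketene and a carbonyl compound.

The reactant `O=[C:2]1[O:6][CH2:5][C@@H:9]1c1ccoc1` is a four-membered ring of C2, O6, C5 and C9. Reading around it, C2 is bonded to O6 and C9, and C5 is bonded to O6 and C9. C9 is the one stereocentre in the drawing. Two of the four ring bonds break, and these two share no atom. C9-C5 breaks: this is the carbon-carbon bond between the methylene and the carbon that holds the furan ring. O6-C2 breaks as well: this is the single bond between the acyl carbon and the ester oxygen. The other two ring bonds stay. C9-C2 rises to a double bond, and C5-O6 rises to a double bond. The double bond from C2 to its carbonyl oxygen stands on both sides of the arrow. The furan ring takes part in none of the four bond changes as drawn, and the hydrogens on C5 and C9 stay on those atoms.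

One molecule gives two. New in the ketene `O=[C:2]=[CH:9]c1ccoc1` is the double bond between C2 and C9: C2 now bears two double bonds, and C9, with its furan ring and hydrogen, is a stereocentre no longer. New in formaldehyde, `[CH2:5]=[O:6]`, is the double bond between C5 and O6.

In this class one molecule passes through the saddle point; level, geometries and harmonic frequencies: B3LYP-D3(BJ)/def2-SVP; an ideal gas, 298.15 K, 1 atm; barriers count from the reactant at its lowest located minimum. Added here are the changes in zero-point energy and thermal enthalpy and the entropy term, which is minus the temperature times the change in entropy. In electronic energy 57.3 kcal/mol, in free energy 53.5 kcal/mol: this reaction's correction comes to -3.8 kcal/mol. By itself the entropy term is -0.6 kcal/mol: on one molecule's way to the saddle point, translation and nearly all rotation stay as they were. Over 166 counted reactions of the class: a median of -3.4 kcal/mol, -4.2 kcal/mol to -2.7 kcal/mol for four in five; here it lies inside that range. Among these reactions a correction of -3.4 kcal/mol brought the electronic barrier to the one in free energy, within a margin of 0.8 kcal/mol, in at least four cases in five. What the median correction gives here, 53.9 kcal/mol, misses the computed 53.5 kcal/mol by 0.4 kcal/mol: inside the margin.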